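Which bonds have to be made and which broken, and between which labelled atoms, in `COC(=O)CC[C@@:3]1([O:1]C)[N:2]=[N:4]1>>COC(=O)CC[C:3][O:1]C.[N:2]#[N:4]`?

As drawn, from left to right, this step is a loss of dinitrogen from a diazirine to a carbene.

What stands on the left? One neutral molecule, `COC(=O)CCC1(OC)N=N1`. Its diazirine is a three-membered ring of one carbon and two nitrogens, with a double bond between the two nitrogens.

Which bonds are gone on the right? C3-N2 breaks, and C3-N4 breaks in the same step. These are the two bonds that tie the carbon to the nitrogens.

Which bond is new? No pair of atoms on the right is bonded that is unbonded on the left. N2-N4 is drawn double on the left and triple on the right.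

What stands on the right? Two molecules. One is dinitrogen, `[N:2]#[N:4]`, made of N2 and N4 alone. The other is the carbene, `C[O:1][C:3]CCC(=O)OC`, in which C3 has two bonds where the reactant's C3 has four.

What sits at the reacting atoms? C3 bears a methoxy group, joined through O1, and a chain of two methylene groups that ends in a methyl ester. It carries no hydrogen. Neither N2 nor N4 carries a further group.

Energies, geometries and harmonic frequencies alike come from B3LYP-D3(BJ)/def2-SVP, gas phase; for both reaction energies the reactant side's energy is taken off the product side's: a difference between the separate, relaxed molecules of the two sides; the class is one in which one molecule becomes two; each species counts as an ideal gas at 1 atm, 298.15 K. This step's reaction energy: -1.8 kcal/mol in electronic energy, -15.9 kcal/mol in free energy; the correction is -14.1 kcal/mol. -11.6 kcal/mol is the entropy term by itself: splitting one molecule into two trades vibration for translation and rotation; beside the entropy term stands -2.5 kcal/mol of zero-point energy and thermal enthalpy. Over all 8,144 computed steps in which one molecule becomes two, whatever their class, none larger than 24 non-hydrogen atoms, the median correction is -15.1 kcal/mol, four in five from -17.1 kcal/mol to -13.3 kcal/mol; without a class to go by, the estimate is the electronic reaction energy less 15.1 kcal/mol, give or take 2.0 kcal/mol. The margin is too narrow for some kinds of splitting, though, which take off about 18 kcal/mol.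

-14.3 kcal/mol is the median correction of 107 counted steps of this one class; four in five of them lie from -14.8 kcal/mol to -12.9 kcal/mol; this step lies inside that range. The class's rule gives a further step's reaction energy in free energy as its electronic reaction energy less 14.3 kcal/mol, give or take 1.4 kcal/mol, as far as that range reaches from the median; such a margin covers the correction alone and says nothing of how accurate either reaction energy is.

For this step the count of molecules alone leads to -16.9 kcal/mol, the calculation to -15.9 kcal/mol: a gap of 1.0 kcal/mol, inside the count's margin of 2.0 kcal/mol. The class's rule, worked likewise: -1.8 kcal/mol less 14.3 kcal/mol gives -16.1 kcal/mol, 0.2 kcal/mol from the computed -15.9 kcal/mol, inside the class's margin of 1.4 kcal/mol; on this step the class's rule is the closer of the two. With the geometries unchanged, a better level, ωB97M-V/def2-TZVP, gives this step an electronic reaction energy of -8.5 kcal/mol.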